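Study notes, for later. The forecaster had the structures, the bonds that change, the level and the medium, and no number of the calculation. The drawing it worked from: `F/[CH:6]=[CH:3]/[CH2:1][B:9](Cl)Cl>>F[C@H:6]([CH:3]=[CH2:1])[B:9](Cl)Cl`. The step drawn here, read from left to right, is a 1,3-borotropic shift of an allylboron compound.

Reading the left side: B9 carries two chlorines and sits on the methylene carbon C1. C1 is joined to C3, and C3 is double-bonded to C6, the carbon with the fluorine. On the right side B9 sits on C6, the carbon that still holds the fluorine, and C1 is the methylene end of a terminal vinyl group. C6 now carries four different groups. So B9-C6 forms and B9-C1 breaks in the same step. Going by the drawn double bonds, C3-C6 drops to a single bond and C1-C3 rises to a double bond.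

The forecaster reasoned that the empty p orbital on boron could overlap with the alkene while the old bond to C1 was still partly present. The forecaster pictured boron bridging C1 and C6 in a compact arrangement. It thought the two chlorines would pull electron density off boron and keep that orbital available. The forecaster argued that this should ease the barrier. It thought their lone pairs would give some back-donation. The forecaster reasoned that fluorine on C6 would stabilise negative charge inductively at that carbon and help boron arrive there. The forecaster judged the internal fluorinated double bond of the reactant to be more stable than the terminal vinyl group of the product. It thought boron would also pay for sitting on a carbon that already holds an electronegative substituent. The forecaster concluded that the transition state should lean toward the product and be late. It expected the breaking bond to C1 to be stretched further than the forming bond to C6. The forecaster guessed one figure for the barrier and one length for each of the two bonds to boron.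

Now to the climb itself. Barriers are counted from the reactant at its lowest located minimum; unless something else is named they are given in electronic energy, in the gas phase, at ωB97M-V/def2-TZVP//B3LYP-D3(BJ)/def2-SVP. For a continuum around the molecule, going from the gas phase to a conductor-like polarizable continuum model of toluene at B3LYP-D3(BJ)/def2-SVP, in electronic energy, lowers the barrier, counted from the reactant at its lowest located minimum, by 1.8 kcal/mol. For the second medium, going from the gas phase to a conductor-like polarizable continuum model of acetonitrile at B3LYP-D3(BJ)/def2-SVP, in electronic energy, lowers the barrier, counted from the reactant at its lowest located minimum, by 3.3 kcal/mol. Across the five levels in the calculation, the barrier in electronic energy above the reactant at its lowest located minimum in the gas phase, always with the saddle point and the minima on both sides as optimised at B3LYP-D3(BJ)/def2-SVP, comes to 29.5 kcal/mol at B3LYP-D3(BJ)/def2-SVP, 28.7 kcal/mol at B3LYP-D3(BJ)/6-31G(d), 31.0 kcal/mol at B3LYP-D3(BJ)/def2-TZVP, 25.3 kcal/mol at M06-2X/6-311+G(d,p) and 26.8 kcal/mol at ωB97M-V/def2-TZVP. The blind forecast of 18.0 kcal/mol for the barrier in electronic energy above the reactant at its lowest located minimum at ωB97M-V/def2-TZVP//B3LYP-D3(BJ)/def2-SVP in the gas phase came out 8.8 kcal/mol too low.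

Next, the geometry. For the new bond to boron, the path ends at a B9-C6 distance of 1.59 Å at the product end of the path. The saddle point has a B9-C6 distance of 1.75 Å at the transition state. The forecast of 2.05 Å for B9-C6 came out 0.30 Å too long. The old bond starts from a B9-C1 distance of 1.57 Å at the reactant end of the path. The optimised saddle point has a B9-C1 distance of 1.87 Å at the transition state. The forecast of 2.15 Å for B9-C1 came out 0.28 Å too long. Side by side, B9-C6 at the transition state, 1.75 Å, is shorter than B9-C1, 1.87 Å.

Then the electrons. By bond order is meant the Wiberg bond order in the IAO basis, by charge the IAO charge, at B3LYP-D3(BJ)/def2-SVP. For boron, the calculation has a charge of 0.20 e on B9 at the reactant end of the path, then a charge of 0.12 e on B9 at the transition state. The carbon it leaves has a charge of -0.39 e on C1 at the reactant end of the path, then a charge of -0.31 e on C1 at the transition state. The carbon it moves to has a charge of 0.15 e on C6 at the reactant end of the path, then a charge of 0.10 e on C6 at the transition state.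

The two bonds to boron at the saddle point show a B9-C6 bond order of 0.64 and a B9-C1 bond order of 0.55. The carbon chain shows a C1-C3 bond order of 1.33 and a C3-C6 bond order of 1.18. How far have the bonds come? B9-C6 has made 67% of its change in bond order, and B9-C1 has made 46% of its change in bond order. The two forming and breaking bonds have made 56% of their change in bond order on average, with a synchronicity of 0.81 at the transition state. At the transition state, B9-C1 is less advanced than B9-C6. Along the path the bonds change in one stage. On the look of the saddle point as a whole, the blind forecast that the transition state would be late does not hold: this is a central transition state.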